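In `Br[C:2]#[N+:4][O-:1].CCS(=O)(=O)[C:8]#[N:3]>>CCS(=O)(=O)[c:8]1[o:1][n:4][c:2](Br)[n:3]1` the bonds to be made are C2-N3 and O1-C8. The step drawn here, read from left to right, is a 1,3-dipolar cycloaddition of a nitrile oxide to a nitrile.

The first partner, `[O-:1][N+:4]#[C:2]Br`, is a chain of three heavy atoms, C2, N4 and O1, with a bromine atom on C2 as its one substituent. C2 is joined to N4 by a triple bond and N4 to O1 by a single bond; N4 carries a formal positive charge and O1 a formal negative charge. The second partner, `CCS(=O)(=O)[C:8]#[N:3]`, is a nitrile. Its carbon, C8, is joined by a triple bond to the nitrogen N3 and by a single bond to the sulfur of an ethylsulfonyl group, and that sulfur also bears two oxo oxygens and the ethyl group.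

The two ends of the three-atom chain are the atoms that take up the nitrile: C2 bonds to the nitrogen N3, and O1 bonds to the carbon C8. The middle atom of the chain, N4, gains no new partner. Nothing in the drawing breaks outright, and the atoms of C2-N4, N3-C8 and N4-O1 remain joined. The first two of these, each a triple bond as drawn in its reactant, are triple bonds no longer. The bromine stays on C2, and the sulfur stays on C8.

What is new in `CCS(=O)(=O)[c:8]1[n:3][c:2](Br)[n:4][o:1]1` is a ring of five atoms, closed by C2-N3 and O1-C8, and the two formal charges of the first partner are gone from the drawing.

Counted from the separated molecules: electronic energies, gas phase, geometries from B3LYP-D3(BJ)/def2-SVP throughout. This step's barrier reads 11.9 kcal/mol at M06-2X/def2-TZVP and 8.8 kcal/mol at ωB97M-V/def2-TZVP, a move by -3.1 kcal/mol. For that change the class's median is -2.9 kcal/mol over 63 steps computed alike; eight of ten lie between -3.3 kcal/mol and -2.3 kcal/mol; this step lies inside that span. Add the class's median to a barrier at M06-2X/def2-TZVP: in eight of ten or more of these steps the sum lay within 0.6 kcal/mol of the barrier at ωB97M-V/def2-TZVP; on a next step of the class allow for as much. On this step itself 11.9 kcal/mol with the median added gives 9.0 kcal/mol, 0.2 kcal/mol from the 8.8 kcal/mol at ωB97M-V/def2-TZVP: within that allowance; with nothing added the two barriers lie 3.1 kcal/mol apart; this step is one of the 63 steps counted.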